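`COC[N:5]=[N+:3]=[N-:1].COC[C:6]#[CH:8]`

A methoxymethyl group sits on N5 of the azide `COC[N:5]=[N+:3]=[N-:1]`, at one end of the chain N5, N3, N1. N3 carries the formal positive charge and N1 the formal negative one. The alkyne `[CH:8]#[C:6]COC` bears a second methoxymethyl group on C6, while C8 is the terminal carbon with its hydrogen. The step as drawn is `COC[N:5]=[N+:3]=[N-:1].COC[C:6]#[CH:8]>>COC[n:5]1[n:3][n:1][cH:8][c:6]1COC`. The step drawn here, read from left to right, is a 1,3-dipolar cycloaddition of an azide to an alkyne.

Which bonds must change? N5-C6 forms and N1-C8 forms, so N5 and C6, the two atoms that carry the substituents, become neighbours. The product has a five-membered ring with both methoxymethyl groups on adjacent ring atoms.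

What should the step cost? The forecaster reasoned that neither methoxymethyl group conjugated with the reacting pi systems. It judged the alkyne unactivated and the azide an ordinary alkyl azide. The forecaster inferred a large frontier-orbital gap, so the barrier should be that of a thermal, uncatalysed addition. The cost was thought to come from bending the linear azide and distorting the alkyne.

What should the step release? The forecaster argued that a carbon-carbon pi bond, a nitrogen-nitrogen pi bond and the linear dipole would be traded for two strong sigma bonds and a delocalised ring. Such an exchange should be strongly exothermic.

How high is the climb, then? Here the level is ωB97M-V/def2-TZVP//B3LYP-D3(BJ)/def2-SVP in the gas phase, energies are told in electronic energy and a barrier is measured from the separated molecules, save where something else is named. The calculation arrives at a barrier that comes to 17.1 kcal/mol in electronic energy above the separated molecules at ωB97M-V/def2-TZVP//B3LYP-D3(BJ)/def2-SVP in the gas phase. The blind forecast of 26.5 kcal/mol for the barrier in electronic energy above the separated molecules at ωB97M-V/def2-TZVP//B3LYP-D3(BJ)/def2-SVP in the gas phase proved 9.4 kcal/mol too high.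

From where is that climb counted? Beside the separated molecules stands the minimum at the reactant end of the path, the complex of the two partners. A count that starts at this complex yields a barrier that comes to 22.2 kcal/mol in electronic energy above the complex of the two partners at ωB97M-V/def2-TZVP//B3LYP-D3(BJ)/def2-SVP in the gas phase.

How far apart do the two zeros lie? Counted from the complex of the two partners the barrier in electronic energy at B3LYP-D3(BJ)/def2-SVP in the gas phase is 7.5 kcal/mol higher than counted from the separated molecules. The depth of the complex is no sharp number here: in a double-zeta basis close partners borrow each other's basis functions, and that lowers both the complex and the transition state by a few kcal/mol against the separated molecules.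

What does the level of theory do to this barrier? Level after level on the same structures (the saddle point and the minima on both sides, from B3LYP-D3(BJ)/def2-SVP), the barrier in electronic energy above the separated molecules in the gas phase reads 10.4 kcal/mol at B3LYP-D3(BJ)/def2-SVP, 16.7 kcal/mol at M06-2X/6-311+G(d,p), 14.2 kcal/mol at M06-2X/6-31G(d), 16.7 kcal/mol at ωB97X-D/6-311+G(d,p) and 17.1 kcal/mol at ωB97M-V/def2-TZVP. Measured from the geometry's own level, from B3LYP-D3(BJ)/def2-SVP to M06-2X/6-31G(d)//B3LYP-D3(BJ)/def2-SVP the barrier, counted from the separated molecules, rises by 3.8 kcal/mol; both barriers are in electronic energy in the gas phase. Next, from B3LYP-D3(BJ)/def2-SVP to M06-2X/6-311+G(d,p)//B3LYP-D3(BJ)/def2-SVP the barrier, counted from the separated molecules, rises by 6.3 kcal/mol; both barriers are in electronic energy in the gas phase. In the same way, from B3LYP-D3(BJ)/def2-SVP to ωB97X-D/6-311+G(d,p)//B3LYP-D3(BJ)/def2-SVP the barrier, counted from the separated molecules, rises by 6.3 kcal/mol; both barriers are in electronic energy in the gas phase.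

Where does the step lead? The two sides span a -77.0 kcal/mol reaction energy in electronic energy between the separate, relaxed molecules of the two sides at ωB97M-V/def2-TZVP//B3LYP-D3(BJ)/def2-SVP in the gas phase. The blind forecast of -63.0 kcal/mol for the reaction energy in electronic energy between the separate, relaxed molecules of the two sides at ωB97M-V/def2-TZVP//B3LYP-D3(BJ)/def2-SVP in the gas phase proved 14.0 kcal/mol too high. The path has a -69.2 kcal/mol reaction energy in electronic energy between the minima at the two ends of the path at ωB97M-V/def2-TZVP//B3LYP-D3(BJ)/def2-SVP in the gas phase. The same path shows a -67.8 kcal/mol reaction energy in electronic energy between the minima at the two ends of the path at B3LYP-D3(BJ)/def2-SVP in the gas phase.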